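I look at the drawing before anything else. The first reactant is `C[C:2](=O)[N:6](O)[CH2:7][NH2:9]`. C2 is a carbonyl carbon. It bears a methyl group, a doubly bonded oxygen and N6. N6 carries a hydroxyl group and the methylene carbon C7. C7 carries the amino nitrogen N9. The second reactant is `O=[CH:2][N:6](O)[CH2:7][NH2:9]`. There a hydrogen stands on C2 in place of the methyl group, and nothing else is changed.

What has to happen? The whole step reads `C[C:2](=O)[N:6](O)[CH2:7][NH2:9]>>O[N:6]=[CH2:7].C[C:2](=O)[NH2:9]`. C2-N9 forms. N6-C2 breaks. C7-N9 breaks. C7-N6 rises to a double bond. The four reacting atoms make a ring of four atoms at the saddle point. The varied group sits directly on C2, an atom that takes on one bond and gives up another.

Now the view from the structures alone. The forecaster reasoned that N9 must attack C2 as a nucleophile while the bond from C2 to N6 loosens. It reasoned that a hydrogen on C2 would leave this carbon as electrophilic as it could be. A methyl group was expected to push electron density into the carbonyl group, which should stabilise the reactant amide and make the attack less favourable. The forecaster thought that the methyl group would also take up space beside the new bond in a tight ring. Both effects were expected to be small and to point the same way.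

I need energies now, and I fix the convention: energies are given in electronic energy at B3LYP-D3/TZVP in the gas phase, unless something else is named, and a barrier is counted from the reactant as the data set optimised it on its own. The energies are the RGD1 data set's own, at B3LYP-D3/TZVP; the set assigned each saddle point to its reaction with a trained classifier and reports no path followed from any of them at a DFT level; bond orders and charges are ours, at B3LYP-D3(BJ)/def2-SVP on the data set's geometries. For the two members the calculation gives that the barrier in electronic energy at B3LYP-D3/TZVP in the gas phase (above the reactant as the data set optimised it on its own) of the methyl member lies 1.1 kcal/mol above that of the hydrogen member. On which member: the blind forecast that the hydrogen member would have the lower barrier holds: the barrier in electronic energy at B3LYP-D3/TZVP in the gas phase (above the reactant as the data set optimised it on its own) for the methyl member, 55.3 kcal/mol, is higher than that for the hydrogen member, 54.2 kcal/mol. On the size of the gap: the blind forecast of 3.0 kcal/mol for the gap by which the hydrogen member would lie below the other, both barriers taken in electronic energy at B3LYP-D3/TZVP in the gas phase (above the reactant as the data set optimised it on its own), came out 1.9 kcal/mol too large, which counts as a hit.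

Next I set the two saddle points side by side. The group stands on C2. I ask about the new bond to C2, and the calculation finds that N9-C2 at the transition state of the hydrogen member, 1.57 Å, and C2-N9 at the transition state of the methyl member, 1.59 Å, are about the same. Then the bond that C2 gives up: N6-C2 at the transition state of the hydrogen member, 1.97 Å, and that bond at the transition state of the methyl member, 1.97 Å, are about the same. Then the bond across the ring from C2: C7-N9 at the transition state of the hydrogen member, 1.79 Å, and that bond at the transition state of the methyl member, 1.81 Å, are about the same.

How far has each bond changed? For that, bond orders are Wiberg bond orders in the IAO basis, at B3LYP-D3(BJ)/def2-SVP on the data set's geometries. For the methyl member, N6-C2 and C2-N9 are about equally far along at the transition state of the methyl member. For the other one, at the transition state of the hydrogen member, N6-C2 is further along than C7-N9. Averaged over the bonds, the mean share of their change in bond order that the three forming and breaking bonds have made at the transition state of the hydrogen member, 58%, and that at the transition state of the methyl member, 59%, are about the same. On evenness, the synchronicity at the transition state of the hydrogen member, 0.87, and that at the transition state of the methyl member, 0.88, are about the same. On position, the calculation finds that the transition state is central in both members.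

I finish with the product side, where the reaction energy in electronic energy at B3LYP-D3/TZVP in the gas phase (between the molecules of the two sides, each as the data set optimised it on its own) for the methyl member, 5.9 kcal/mol, is higher than that for the hydrogen member, 3.9 kcal/mol.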